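In the reactant `COC(=O)c1ccc(/[CH:9]=[CH:1]/[CH2:4][O:7][C:2]#[N:6])cc1` an allyl chain links two groups. C9, one end of the alkene, carries a benzene ring whose para position bears a methyl ester. C4, the methylene end, is bonded to O7 of a cyanate group, in which O7 is joined to C2 and C2 to N6. Counting along N6, C2, O7, C4, C1 and C9 gives six atoms, so N6 can reach C9 through a ring of six atoms at the transition state. In the product `COC(=O)c1ccc([C@@H:9]([CH:1]=[CH2:4])[N:6]=[C:2]=[O:7])cc1` the N6-C9 bond forms and the O7-C4 bond breaks. C4-C1 and O7-C2 rise to double bonds, C2-N6 drops from a triple to a double bond, and C1-C9 drops to a single bond. The cyanate has become an isocyanate, now attached through nitrogen to the carbon that carries the aryl ring.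

The forecaster reasoned that the aryl ring could stabilise partial positive character at C9 in the transition state. It reasoned that the ester would temper this help slightly. The forecaster thought that such shifts should be easy because the isocyanate was judged the much more stable arrangement, and that the barrier should therefore lie below that of a plain aliphatic allylic rearrangement. For the reaction energy the forecaster expected the gain from cyanate to isocyanate to outweigh everything else. It expected a partial offset from moving the aryl ring off the alkene onto a saturated carbon, and a further offset was expected from exchanging an internal alkene for a terminal one.

A convention comes before any energy: barriers are counted from the reactant at its lowest located minimum; unless something else is named they are given in electronic energy, in the gas phase, at ωB97M-V/def2-TZVP//B3LYP-D3(BJ)/def2-SVP. For the saddle point the calculation finds a barrier of 18.4 kcal/mol in electronic energy above the reactant at its lowest located minimum at ωB97M-V/def2-TZVP//B3LYP-D3(BJ)/def2-SVP in the gas phase. The blind forecast of 21.0 kcal/mol for the barrier in electronic energy above the reactant at its lowest located minimum at ωB97M-V/def2-TZVP//B3LYP-D3(BJ)/def2-SVP in the gas phase came out 2.6 kcal/mol too high. Between the two sides there is a reaction energy of -23.8 kcal/mol in electronic energy between the separate, relaxed molecules of the two sides at ωB97M-V/def2-TZVP//B3LYP-D3(BJ)/def2-SVP in the gas phase. On this second quantity, the blind forecast of -20.0 kcal/mol for the reaction energy in electronic energy between the separate, relaxed molecules of the two sides at ωB97M-V/def2-TZVP//B3LYP-D3(BJ)/def2-SVP in the gas phase came out 3.8 kcal/mol too high.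

The same saddle point can be quoted in other kinds of energy. With the zero-point term, going from electronic energy to electronic energy with zero-point energy at B3LYP-D3(BJ)/def2-SVP in the gas phase lowers the barrier, counted from the reactant at its lowest located minimum, by 1.4 kcal/mol. One kind further, going from electronic energy to enthalpy at B3LYP-D3(BJ)/def2-SVP in the gas phase lowers the barrier, counted from the reactant at its lowest located minimum, by 1.6 kcal/mol. The free energy of activation is the difference in free energy between the transition state and the reactant, the quantity that enters the rate expression of transition state theory. In its harmonic form the computed value is a barrier of 18.1 kcal/mol in free energy (harmonic, 1 atm) above the reactant at its lowest located minimum at ωB97M-V/def2-TZVP//B3LYP-D3(BJ)/def2-SVP in the gas phase. Changing the standard state gives a barrier of 18.1 kcal/mol in free energy (harmonic, 1 M) above the reactant at its lowest located minimum at ωB97M-V/def2-TZVP//B3LYP-D3(BJ)/def2-SVP in the gas phase. Treating the low modes separately leaves a barrier of 17.7 kcal/mol in free energy (low modes after Grimme, 1 atm) above the reactant at its lowest located minimum at ωB97M-V/def2-TZVP//B3LYP-D3(BJ)/def2-SVP in the gas phase.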